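`c1ccc([N+:9](=[CH2:2])[O-:4])cc1.Fc1c(F)c(F)c([C:5]#[CH:8])c(F)c1F`

Student: Can you walk me along this reaction, from the two starting molecules to the ring they make?

Tutor: Start with the ring of five atoms in which the bonds change: C2, N9, O4, C5 and C8, closed in that order and back to C2. The step as drawn is `c1ccc([N+:9](=[CH2:2])[O-:4])cc1.Fc1c(F)c(F)c([C:5]#[CH:8])c(F)c1F>>Fc1c(F)c(F)c([C:5]2=[CH:8][CH2:2][N:9](c3ccccc3)[O:4]2)c(F)c1F`. The step drawn here, read from left to right, is a 1,3-dipolar cycloaddition of a nitrone to an alkyne.

Now read the left side atom by atom. In `[CH2:2]=[N+:9]([O-:4])c1ccccc1`, C2 is a methylene end joined by a double bond to N9. N9 carries the phenyl ring and a formal positive charge, and it is joined by a single bond to O4, which carries a formal negative charge. In `[CH:8]#[C:5]c1c(F)c(F)c(F)c(F)c1F`, C5 and C8 are joined by a triple bond. C5 bears the pentafluorophenyl ring, and C8 bears the one hydrogen.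

On the right side of the arrow, C2 and C8 are bonded, and so are O4 and C5. Those are the two bonds that form: C2-C8 and O4-C5. C2-N9 drops to a single bond. C8-C5 is drawn triple on the left and double on the right. The phenyl ring stays on N9 and the pentafluorophenyl ring stays on C5 in `Fc1c(F)c(F)c([C:5]2=[CH:8][CH2:2][N:9](c3ccccc3)[O:4]2)c(F)c1F`. In that new ring, C5 and C8 are joined by a double bond, C2 is a methylene group between C8 and N9, and O4 stands between N9 and C5.

Two things stand open, and each gets its question when the path reaches it. The setting, unless another is named: electronic energy, B3LYP-D3(BJ)/def2-SVP, the gas phase, with a barrier measured from the complex of the two partners. By bond order is meant the Wiberg bond order in the IAO basis.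

Take the pair C2 and C8 and the pair O4 and C5: at 1% of the stretch of the path in which the bonds change, the electronic energy at B3LYP-D3(BJ)/def2-SVP in the gas phase is 7.0 kcal/mol above the complex of the two partners, with C2-C8 at 2.66 Å (bond order 0.07), O4-C5 at 2.64 Å (0.04).

Where does the transition state lie? 33% of the stretch of the path in which the bonds change lies before the transition state.

How high is it? The calculation gives a barrier of 12.6 kcal/mol at B3LYP-D3(BJ)/def2-SVP in the gas phase, in electronic energy, above the complex of the two partners. Right beside it stands a barrier of 16.2 kcal/mol at ωB97M-V/def2-TZVP//B3LYP-D3(BJ)/def2-SVP in the gas phase, in electronic energy, above the complex of the two partners.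

How far have the forming bonds changed at that saddle point? At the transition state the two forming bonds stand, on average, at 28% of their change in bond order; under 40% counts as early and over 60% as late, so it is early; the per cent of the stretch measures something else, the place on the way.

Which bond has come further there? C2-C8 is further along than O4-C5 at the transition state.

Do C2-C8 and O4-C5 change together or one after the other? Along the path C2-C8 changes before O4-C5. In numbers, C2-C8 is half changed at 40% of the stretch of the path in which the bonds change, and O4-C5 is half changed at 68% of that stretch. The path has a single stage.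

Turn to C2-C8 and O4-C5 once more: at 76% of the stretch of the path in which the bonds change, the electronic energy at B3LYP-D3(BJ)/def2-SVP in the gas phase is 10.5 kcal/mol below the complex of the two partners, with C2-C8 at 1.57 Å (bond order 0.93), O4-C5 at 1.86 Å (0.63).

From the point at 76% of that stretch the energy has 32.4 kcal/mol yet to fall to the minimum at the product end of the path. The step has a reaction energy of -42.9 kcal/mol at B3LYP-D3(BJ)/def2-SVP in the gas phase, in electronic energy, between the minima at the two ends of the path.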